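`CC(C)(C)[C@H]1C[C@H:8]2[N:1]=[N:6][C@@H:4]1[CH:5]=[N:9]2>>CC(C)(C)[C@H]1C[CH:8]=[N:9][CH:5]=[CH:4]1.[N:6]#[N:1]`

`FC(F)(F)[C@@H]1C[C@@H:8]2[N:1]=[N:6][C@H:4]1[CH:5]=[N:9]2>>FC(F)(F)[C@@H]1C[CH:8]=[N:9][CH:5]=[CH:4]1.[N:6]#[N:1]`

One class holds both reactions shown: taken from left to right as drawn, either one is a retro-Diels-Alder loss of dinitrogen from the bridged adduct of an azine and an alkene or allene.

One group separates the two structures: the tert-butyl group of the tert-butyl member stands as a trifluoromethyl group in the trifluoromethyl member, on the same ring carbon. The left-hand side of each reaction is a single bridged bicycle, with three bridges of two atoms each between its two bridgehead carbons. One bridge is a pair of doubly bonded nitrogens, one is a carbon and a nitrogen joined by a double bond, and one is a methylene and the carbon that carries the group. The right-hand side holds two molecules: dinitrogen and a six-membered ring with one nitrogen in it, which carries the group. In both reactions C4-N6 and N1-C8 break, and N1 and N6 are then out of the ring system. N6-N1 rises to a triple bond. C4-C5 rises to a double bond, C8-N9 rises to a double bond, and N9-C5 drops to a single bond. On both sides the carbon with the group is bonded directly to C4, so the group sits next to an atom whose bonds change. The methylene stands between that carbon and C8.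

Lower means further towards the negative; at 1.0 kcal/mol or less apart, two reaction energies are too close to call; right-hand side less left-hand side, taken between the separate, relaxed molecules of the two sides: that is either member's reaction energy; neither the kind of energy nor the medium changes: each number is an electronic reaction energy in the gas phase; at neither level is a structure relaxed again: reactants and products stand as optimised at B3LYP-D3(BJ)/def2-SVP.

The tert-butyl member has a reaction energy of -36.2 kcal/mol at M06-2X/def2-TZVP, the trifluoromethyl member one of -38.0 kcal/mol; the difference comes to 1.8 kcal/mol, and the lower value belongs to the trifluoromethyl member.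

At ωB97M-V/def2-TZVP the reaction energy of the tert-butyl member is -34.1 kcal/mol and that of the trifluoromethyl member -36.0 kcal/mol: the trifluoromethyl member is lower in reaction energy by 1.9 kcal/mol.

The difference, the trifluoromethyl member's reaction energy less the tert-butyl member's, is itself a reaction energy: that of a formal exchange, the trifluoromethyl member's reaction run forwards and the tert-butyl member's run backwards.

On going from M06-2X/def2-TZVP to ωB97M-V/def2-TZVP the reaction energy of the tert-butyl member shifts by +2.1 kcal/mol, the one of the trifluoromethyl member by +2.0 kcal/mol; the difference reads -1.8 kcal/mol at M06-2X/def2-TZVP and -1.9 kcal/mol at ωB97M-V/def2-TZVP and so changes by 0.1 kcal/mol.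

In this class, where 416 pairs of 385 reactions are counted, signs aside, the median is 2.0 kcal/mol for a reaction energy's shift and 0.2 kcal/mol for a difference's change, and 0.3 kcal/mol bounds the change in eight pairs out of ten; of 201 pairs with a lower member at M06-2X/def2-TZVP, that member is still the lower at ωB97M-V/def2-TZVP in 183, the other one in none, and the call is too close in 18; this pair was itself counted for the class.

Looking ahead to the next pair of this class, take the difference at ωB97M-V/def2-TZVP to be its value at M06-2X/def2-TZVP: within 0.3 kcal/mol of that value eight times out of ten; in 183 of the 201 ranked pairs the lower member stays the same; single reaction energies are shifted at least twice as much, 2.0 kcal/mol against 0.2 kcal/mol in the median; agreement between the two settings is counted; the accuracy of either level is a separate matter.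

This pair's own difference changes by 0.1 kcal/mol between the two settings, within the rule's 0.3 kcal/mol; and the trifluoromethyl member keeps the lower reaction energy from M06-2X/def2-TZVP to ωB97M-V/def2-TZVP.

How often such an estimate holds was counted on some computed cases of the class; for further cases it may hold less often.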